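For the step `N[S@@+]([O-])c1ccc(/N=N/c2cc[c:6]([O-:5])[nH]c2=O)cc1.C[CH2:7][Br:4]>>C[CH2:7][O:5][c:6]1ccc(/N=N/c2ccc([S@@+](N)[O-])cc2)c(=O)[nH]1.[Br-:4]`, which bonds change, what do they look like at the transition state, and what is the barrier?

O5-C7 forms and C7-Br4 breaks. These are the two bonds drawn as made and broken. In the product, O5 carries an ethyl group and Br4 stands alone as bromide. In kind, the step is a displacement of halide from an alkyl halide by an aryloxide.

Now the groups at the reacting atoms. In the substrate, O5 bears a formal negative charge and sits on C6, a ring carbon bonded to the ring nitrogen, which carries a hydrogen. That nitrogen is also bonded to the carbonyl carbon of the ring. The neighbouring ring carbon carries the azo link to a benzene ring, and the para position of that benzene ring bears a formally positive sulfur with an amino group and a formally negative oxygen. In the bromoethane, C7 is the methylene carbon, bonded to Br4, two hydrogens and a methyl group.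

This leaves several questions. How long are O5-C7 and C7-Br4 at the saddle? What are their bond orders there? What of C6-O5, drawn as a single bond on both sides? Which partner gives up charge?

The bromoethane has C7-Br4 measuring 1.97 Å at the reactant end. Next comes O5-C7 at 1.94 Å and C7-Br4 at 2.54 Å at the saddle point. The product has O5-C7 measuring 1.46 Å at the path's product end.

For what comes next, Wiberg bond orders and charges were taken from GFN2-xTB. The forming and breaking bonds carry a bond order of 0.36 for O5-C7 at the transition state and a bond order of 0.48 for C7-Br4. The ring side shows a bond order of 1.40 for C6-O5. As for the charge, the substrate has given up charge at the saddle point, and the bromoethane has taken up charge at the saddle point.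

How high, then, is the barrier? A neural network potential named OrbMol v2 supplied energies and geometries. For the energies, barriers start from the complex of the two partners, in gas-phase free energy (1 atm, 298 K, Grimme's treatment of low modes), save where noted. The step faces a 24.9 kcal/mol barrier. The barrier is that of a single starting conformer. The potential imitates ωB97M-V in def2-TZVPD.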